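`CS[C:9](=[S:2])[O:6][c:7]1ccc(-c2ccncc2)cc1`

A: The bonds to name are C7-S2 and C7-O6, in `CS[C:9](=[S:2])[O:6][c:7]1ccc(-c2ccncc2)cc1>>CS[C:9]([S:2][c:7]1ccc(-c2ccncc2)cc1)=[O:6]`. C7-S2 forms and C7-O6 breaks.

B: What happens around C9, the carbon that holds O6 and S2?

A: O6-C9 rises to a double bond and C9-S2 drops to a single bond, as the two drawings show. C9 carries three heteroatoms on both sides: O6, S2 and the sulfur of the methylthio group. C7 is the ring carbon that carries O6 on the left and S2 on the right, and the pyridine ring stays on the aryl ring throughout.

A: As drawn, from left to right, this step is a 1,3 shift of an aryl group from oxygen to sulfur in O-aryl thiono compounds.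

B: How high is the barrier of this step, and which number do we mean by that word? How far apart do the kinds of energy stand, and how far apart the levels?

A: Start with the convention. Unless the sentence names something else, read every energy as electronic energy at ωB97M-V/def2-TZVP on geometries from B3LYP-D3(BJ)/def2-SVP in the gas phase and every barrier as measured from the reactant at its lowest located minimum.

B: And the number on that footing?

A: The saddle point carries a 41.2 kcal/mol barrier above the reactant at its lowest located minimum, in electronic energy at ωB97M-V/def2-TZVP//B3LYP-D3(BJ)/def2-SVP in the gas phase.

B: Add the zero-point energy. Where does the saddle point stand then?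

A: Now it carries a 39.6 kcal/mol barrier above the reactant at its lowest located minimum, in electronic energy with zero-point energy at ωB97M-V/def2-TZVP//B3LYP-D3(BJ)/def2-SVP in the gas phase. Going from electronic energy to electronic energy with zero-point energy at B3LYP-D3(BJ)/def2-SVP in the gas phase lowers the barrier, counted from the reactant at its lowest located minimum, by 1.6 kcal/mol.

B: What about enthalpy?

A: Enthalpy comes out as a 39.5 kcal/mol barrier above the reactant at its lowest located minimum, in enthalpy at ωB97M-V/def2-TZVP//B3LYP-D3(BJ)/def2-SVP in the gas phase. Going from electronic energy to enthalpy at B3LYP-D3(BJ)/def2-SVP in the gas phase lowers the barrier, counted from the reactant at its lowest located minimum, by 1.7 kcal/mol.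

B: And free energy?

A: The calculation finds a 41.6 kcal/mol barrier above the reactant at its lowest located minimum, in free energy (harmonic, 1 atm) at ωB97M-V/def2-TZVP//B3LYP-D3(BJ)/def2-SVP in the gas phase. Going from electronic energy to free energy (harmonic, 1 atm) at B3LYP-D3(BJ)/def2-SVP in the gas phase moves the barrier, counted from the reactant at its lowest located minimum, by 0.4 kcal/mol: the two values count as about the same.

B: What does the treatment of low modes do to that figure?

A: That treatment yields a 40.5 kcal/mol barrier above the reactant at its lowest located minimum, in free energy (low modes after Grimme, 1 atm) at ωB97M-V/def2-TZVP//B3LYP-D3(BJ)/def2-SVP in the gas phase. Going from electronic energy to free energy (low modes after Grimme, 1 atm) at B3LYP-D3(BJ)/def2-SVP in the gas phase moves the barrier, counted from the reactant at its lowest located minimum, by 0.7 kcal/mol: the two values count as about the same.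

B: Where does the standard state enter?

A: The standard state of a free energy for dissolved species is the reference concentration to which every species is referred. Harmonic modes at that reference give a 41.6 kcal/mol barrier above the reactant at its lowest located minimum, in free energy (harmonic, 1 M) at ωB97M-V/def2-TZVP//B3LYP-D3(BJ)/def2-SVP in the gas phase. The other treatment of low modes gives a 40.5 kcal/mol barrier above the reactant at its lowest located minimum, in free energy (low modes after Grimme, 1 M) at ωB97M-V/def2-TZVP//B3LYP-D3(BJ)/def2-SVP in the gas phase.

B: Now keep the geometries and change the level. What comes out?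

A: One set of structures, the saddle point and the minima on both sides as optimised at B3LYP-D3(BJ)/def2-SVP, gives a barrier in electronic energy above the reactant at its lowest located minimum in the gas phase of 39.7 kcal/mol at B3LYP-D3(BJ)/def2-SVP, 40.5 kcal/mol at PBE0-D3(BJ)/def2-SVP, 41.4 kcal/mol at ωB97X-D/6-311+G(d,p), 41.7 kcal/mol at ωB97X-D/def2-TZVP and 41.2 kcal/mol at ωB97M-V/def2-TZVP.

B: And each one against the level of the geometries?

A: Taking them in turn, set against B3LYP-D3(BJ)/def2-SVP, PBE0-D3(BJ)/def2-SVP//B3LYP-D3(BJ)/def2-SVP moves the barrier, counted from the reactant at its lowest located minimum, by 0.8 kcal/mol: the two values count as about the same; both barriers are in electronic energy in the gas phase. Then, set against B3LYP-D3(BJ)/def2-SVP, ωB97X-D/6-311+G(d,p)//B3LYP-D3(BJ)/def2-SVP raises the barrier, counted from the reactant at its lowest located minimum, by 1.7 kcal/mol; both barriers are in electronic energy in the gas phase. And set against B3LYP-D3(BJ)/def2-SVP, ωB97X-D/def2-TZVP//B3LYP-D3(BJ)/def2-SVP raises the barrier, counted from the reactant at its lowest located minimum, by 2.0 kcal/mol; both barriers are in electronic energy in the gas phase.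

B: Where does the step lead?

A: The path ends with a -13.4 kcal/mol reaction energy between the minima at the two ends of the path, in electronic energy at B3LYP-D3(BJ)/def2-SVP in the gas phase. The calculation also gives a -14.7 kcal/mol reaction energy between the minima at the two ends of the path, in electronic energy at ωB97M-V/def2-TZVP//B3LYP-D3(BJ)/def2-SVP in the gas phase.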